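`c1ccc(-c2ccc([C:9]3=[CH:6][C:10](=[O:2])[C:4](=[O:7])[O:8]3)cc2)nc1`

Look at the five-membered ring in the reactant. C4 carries the carbonyl oxygen O7 and sits between the ring oxygen O8 and C10. C10 carries its own carbonyl oxygen O2, so two carbonyl groups stand side by side. C6 bears one hydrogen, and C9 bears a phenyl ring with a pyridyl group on it.

Here is the step as drawn: `c1ccc(-c2ccc([C:9]3=[CH:6][C:10](=[O:2])[C:4](=[O:7])[O:8]3)cc2)nc1>>c1ccc(-c2ccc([C:9]([CH:6]=[C:10]=[O:2])=[O:8])cc2)nc1.[C-:4]#[O+:7]`. Two bonds break, O8-C4 and C4-C10, and C4 leaves with O7. O8-C9 rises to a double bond, C10-C6 rises to a double bond, C4-O7 rises to a triple bond, and C6-C9 drops to a single bond. The step drawn here, read from left to right, is a loss of carbon monoxide from a furan-2,3-dione to an alpha-oxoketene.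

What would you forecast from the structures alone? The forecaster reasoned that carbon monoxide would be a very stable molecule to lose and that the adjacent carbonyls would be weakened. It expected the aryl ketone forming at C9 to conjugate with the biaryl system and lower the transition state. Against that, breaking two bonds to one carbonyl carbon at once should cost energy before the conjugation pays back. The forecaster judged that the barrier would be typical of a thermal fragmentation without a catalyst. For the overall energy, the forecaster reasoned that two sigma bonds would be traded for one extra pi bond in the ketene and the triple bond of carbon monoxide. It expected the opening of the ring to help and the loss of the anhydride-like stabilisation to cost. The forecaster concluded that the electronic energy would go uphill.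

So how high is the barrier? Unless something else is named, an energy here is an electronic energy at ωB97M-V/def2-TZVP on geometries from B3LYP-D3(BJ)/def2-SVP in the gas phase, and a barrier is counted from the reactant at its lowest located minimum. The calculation finds a 28.4 kcal/mol barrier in electronic energy above the reactant at its lowest located minimum at ωB97M-V/def2-TZVP//B3LYP-D3(BJ)/def2-SVP in the gas phase. The blind forecast of 31.0 kcal/mol for the barrier in electronic energy above the reactant at its lowest located minimum at ωB97M-V/def2-TZVP//B3LYP-D3(BJ)/def2-SVP in the gas phase lies 2.6 kcal/mol over the calculated value.

From where else can you count? The minimum at the reactant end of the path is a starting point of its own, and from there the climb comes out as a 28.4 kcal/mol barrier in electronic energy above the minimum at the reactant end of the path at ωB97M-V/def2-TZVP//B3LYP-D3(BJ)/def2-SVP in the gas phase.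

Now keep the geometries and change the level. The barrier in electronic energy above the reactant at its lowest located minimum in the gas phase, always with the saddle point and the minima on both sides as optimised at B3LYP-D3(BJ)/def2-SVP, comes to 28.8 kcal/mol at B3LYP-D3(BJ)/def2-SVP, 25.8 kcal/mol at B3LYP-D3(BJ)/def2-TZVP, 29.7 kcal/mol at M06-2X/def2-TZVP, 33.3 kcal/mol at ωB97X-D/def2-SVP and 28.4 kcal/mol at ωB97M-V/def2-TZVP. What does each change do against the level of the geometry itself? In electronic energy in the gas phase, the change from B3LYP-D3(BJ)/def2-SVP to B3LYP-D3(BJ)/def2-TZVP//B3LYP-D3(BJ)/def2-SVP lowers the barrier, counted from the reactant at its lowest located minimum, by 3.1 kcal/mol. Next, in electronic energy in the gas phase, the change from B3LYP-D3(BJ)/def2-SVP to M06-2X/def2-TZVP//B3LYP-D3(BJ)/def2-SVP moves the barrier, counted from the reactant at its lowest located minimum, by 0.9 kcal/mol, which counts as about the same. The third comparison goes like this: in electronic energy in the gas phase, the change from B3LYP-D3(BJ)/def2-SVP to ωB97X-D/def2-SVP//B3LYP-D3(BJ)/def2-SVP raises the barrier, counted from the reactant at its lowest located minimum, by 4.5 kcal/mol.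

What about a medium around the molecules? Going from the gas phase to a conductor-like polarizable continuum model of toluene at B3LYP-D3(BJ)/def2-SVP, in electronic energy, raises the barrier, counted from the reactant at its lowest located minimum, by 1.8 kcal/mol, and going from the gas phase to the SMD (solvation model based on density) continuum model of toluene at B3LYP-D3(BJ)/def2-SVP, in electronic energy, raises the barrier, counted from the reactant at its lowest located minimum, by 3.0 kcal/mol. The second medium gets the same pair of treatments: going from the gas phase to a conductor-like polarizable continuum model of acetonitrile at B3LYP-D3(BJ)/def2-SVP, in electronic energy, raises the barrier, counted from the reactant at its lowest located minimum, by 3.4 kcal/mol, and going from the gas phase to the SMD (solvation model based on density) continuum model of acetonitrile at B3LYP-D3(BJ)/def2-SVP, in electronic energy, raises the barrier, counted from the reactant at its lowest located minimum, by 4.5 kcal/mol.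

Where does the step lead? The geometry's level reports a reaction energy of 19.7 kcal/mol in electronic energy between the minima at the two ends of the path at B3LYP-D3(BJ)/def2-SVP in the gas phase. The path ends on a reaction energy of 12.6 kcal/mol in electronic energy between the minima at the two ends of the path at ωB97M-V/def2-TZVP//B3LYP-D3(BJ)/def2-SVP in the gas phase. The two products apart show a reaction energy of 14.6 kcal/mol in electronic energy between the separate, relaxed molecules of the two sides at ωB97M-V/def2-TZVP//B3LYP-D3(BJ)/def2-SVP in the gas phase. The blind forecast of 10.0 kcal/mol for the reaction energy in electronic energy between the separate, relaxed molecules of the two sides at ωB97M-V/def2-TZVP//B3LYP-D3(BJ)/def2-SVP in the gas phase lies 4.6 kcal/mol under the calculated value.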